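What barrier does this ring closure face, and how long is the forming bond at its transition state? The reaction is `c1(C)nc([c:6]c(c1)N(C(Nc1cc(nc(c1)Cl)Cl)=O)C[CH:4]=[CH2:1])C>>c12N(C[CH:4][CH2:1][c:6]2c(nc(C)c1)C)C(Nc1cc(Cl)nc(Cl)c1)=O`. The change drawn is a closure of a six-membered ring by an aryl radical onto an allyl group. In the reactant, C6 is the radical carbon of a pyridine ring that carries two methyl groups. One neighbour of C6 bears a methyl group, and the other neighbour bears a urea nitrogen. That nitrogen carries the allyl group, whose chain runs through a methylene to C4 and on to the terminal carbon C1. The other urea nitrogen bears a dichloropyridine ring. C1-C6 forms, and no bond breaks. C1-C4 falls to a single bond, and the drawn product places the radical on C4. The drawn product has a new six-membered ring fused to the pyridine ring.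

The calculation gives the alkene as C1-C4 at 1.32 Å at the path's reactant end. How far has C1-C6 closed at the transition state, and how much has C1-C4 stretched? The optimised structure places them at C1-C6 at 2.32 Å at the saddle and C1-C4 at 1.35 Å at the transition state. What do these bonds measure once the ring is closed? The answer is C1-C6 at 1.51 Å at the path's end and C1-C4 at 1.49 Å at the end of the path.

What is the barrier, and where does the step finish? For the energies, gas-phase electronic energy is meant, counted from the minimum at the start of the path. The source of both energies and geometries is a neural network potential named OrbMol v2. The ring closure has a barrier of 5.1 kcal/mol. It comes with a -39.7 kcal/mol reaction energy, from one end of the path to the other. The path started from one initial conformer. The potential aims to copy ωB97M-V/def2-TZVPD.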